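In `C[C@:9]1(Br)[CH:8]=[CH:1][C:3]1=O>>C/[C:9](Br)=[CH:8]\[CH:1]=[C:3]=O` one bond has to break, C3-C9, and the drawing shows no new bond between atoms that were apart. As drawn, from left to right, this step is an electrocyclic ring opening of a cyclobutenone to a vinylketene. No atom leaves or joins, and reactant and product have the same formula. The ring as drawn has four carbon atoms. C3 carries the carbonyl oxygen, which stays on it through the step; C9 carries a methyl group and a bromine atom, and both remain there in `C/[C:9](Br)=[CH:8]\[CH:1]=[C:3]=O`. With the ring open, C3 and C9 are the two ends of a chain, linked through C1 and C8. The drawn structures also rewrite the bonds along this chain: C3-C1 rises to a double bond and C8-C9 rises to a double bond, while C1-C8 drops to a single bond. C3 then has two double bonds, one to C1 and one to oxygen.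

Throughout, by bond order is meant the Wiberg bond order in the IAO basis, by charge the IAO charge, at B3LYP-D3(BJ)/def2-SVP. The structures leave several points open. How far has C3-C9 stretched at the transition state? How far have the three bonds of the chain moved toward their new orders at that point? Where between reactant and product does this structure lie? Does charge shift between C3 and C9 as they part?

The path runs from C3-C9 measuring 1.57 Å at the reactant end of the path to C3-C9 measuring 2.12 Å at the transition state. The saddle point shows a C3-C9 bond order of 0.38. C3-C9 stands at 61% of its change in bond order. Along the chain, the same structure has a C3-C1 bond order of 1.33, a C8-C9 bond order of 1.33 and a C1-C8 bond order of 1.42. On the position of this structure, this is a late transition state, and the path has a single stage.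

Now the charges at the two ends of the breaking bond. The calculation places C3 with a charge of 0.37 e at the reactant end of the path and C3 with a charge of 0.40 e at the transition state. At the other end it has C9 with a charge of -0.03 e at the reactant end of the path and C9 with a charge of -0.11 e at the transition state.

How high is the climb to this saddle point, and where does the step end? For the energies, unless something else is named, barriers are counted from the reactant at its lowest located minimum and given in free energy (low modes after Grimme, 1 M), in the gas phase, at ωB97M-V/def2-TZVP//B3LYP-D3(BJ)/def2-SVP. The calculation gives a barrier of 27.7 kcal/mol at ωB97M-V/def2-TZVP//B3LYP-D3(BJ)/def2-SVP in the gas phase, in free energy (low modes after Grimme, 1 M), above the reactant at its lowest located minimum. The step ends with a reaction energy of -4.1 kcal/mol at ωB97M-V/def2-TZVP//B3LYP-D3(BJ)/def2-SVP in the gas phase, in free energy (low modes after Grimme, 1 M), between the reactant and the product, each at its lowest located minimum.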